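`[H]/N=[CH:2]\C.N=[C:9]=[N:3]C=O`

Reading the groups off the drawing: a methyl group and H2 sit on C2, a formyl group sits on N3, and C9 carries no substituent, only its two nitrogens: `[H]/N=[CH:2]\C.N=[C:9]=[N:3]C=O>>[H]/N=[C:9]([NH:3]C=O)/[C:2](C)=N/[H]`. The class of this step gathers steps that start from two molecules, drawn from a public data set and recomputed at one level, in each of which, as here, a carbon-carbon bond forms, a hydrogen-nitrogen bond forms, a carbon-hydrogen bond breaks and a carbon-nitrogen double bond becomes a single bond. The sorting looks at the changing bonds and at which of them share an atom, at nothing beyond in the molecules; the members hold up to 10 non-hydrogen atoms. One molecule, `[H]/N=[CH:2]\C`, is a small imine with a single hydrogen on its nitrogen, and C2 is the imine carbon. The other, `N=[C:9]=[N:3]C=O`, is a formyl carbodiimide: C9 is its central carbon, double-bonded to N3 on one side and to a nitrogen with one hydrogen on the other. C9-C2 forms, joining the two molecules through these carbons. C2-H2 breaks and N3-H2 forms, so H2 ends up on the nitrogen that carries the formyl group. N3-C9 drops to a single bond. At the saddle point, C2, H2, N3 and C9 form a ring of four atoms. In the product, `[H]/N=[C:9]([NH:3]C=O)/[C:2](C)=N/[H]`, C2 bears C9 where H2 stood, and N3 bears the former H2 next to its formyl group; the new C9-C2 bond links two carbons that each carry a double bond to a nitrogen with one hydrogen. Measured from the separated molecules, the two barriers share one level, B3LYP-D3(BJ)/def2-SVP in the gas phase, which also gave geometries and harmonic frequencies; in this class two molecules meet at the saddle point. At absolute zero the vibrations still hold energy, the zero-point energy; its change up to the saddle point corrects the electronic barrier. With zero-point energy the barrier of this step reads 60.3 kcal/mol, in electronic energy 62.3 kcal/mol: they differ by the correction, -2.0 kcal/mol. -1.8 kcal/mol is the median correction over 75 of the class's steps, and -2.5 kcal/mol to -0.5 kcal/mol holds four in five of them; the step told here lies inside that range. For a further step of the class: its electronic barrier less 1.8 kcal/mol, margin 1.3 kcal/mol: enough in at least four of five counted steps. The rule's answer for this step is 60.5 kcal/mol, the calculated barrier 60.3 kcal/mol; they part by 0.2 kcal/mol: inside the margin.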